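In `C[C@@H:8]1[CH:4]=[C:3](c2ccncc2)[CH2:2][N:6]=[N:1]1`, C8 bears a methyl group and one hydrogen and is the one stereocentre of the molecule as drawn. C3 bears a pyridyl group, attached through the ring carbon opposite the pyridine nitrogen, and carries no hydrogen. C4, which lies between C8 and C3, bears one hydrogen. C2 is a methylene group, and N1 and N6 carry no substituent. The pyridine nitrogen is not one of the reacting atoms, and its ring is drawn unchanged on both sides of the arrow. With the same labels, the whole step reads `C[C@@H:8]1[CH:4]=[C:3](c2ccncc2)[CH2:2][N:6]=[N:1]1>>C/[CH:8]=[CH:4]/[C:3](c1ccncc1)=[CH2:2].[N:6]#[N:1]`. As drawn, from left to right, this step is a retro-Diels-Alder loss of dinitrogen from a 3,6-dihydropyridazine to a diene. The reactant contains a six-membered ring of four carbons and two nitrogens, running C8, C4, C3, C2, N6, N1 and closed by the bond from N1 back to C8. This ring holds two double bonds as drawn, C4-C3 and N6-N1. Two ring bonds break, C8-N1 and C2-N6. These are the two carbon-nitrogen bonds of the ring, and they stand on either side of the N6-N1 unit, so the two nitrogens leave as one molecule, `[N:6]#[N:1]`. N6-N1 rises to a triple bond. The four carbons remain as an open chain, `[CH2:2]=[C:3](/[CH:4]=[CH:8]/C)c1ccncc1`. In that chain, C8-C4 rises to a double bond, C3-C2 rises to a double bond, and C4-C3 drops to a single bond. No hydrogen changes its place: each ring carbon keeps the hydrogens it carries in the reactant. The bond from C8 to the methyl group and the bond from C3 to the pyridyl group also stay in place. The methyl group therefore ends on a terminal carbon of the diene, and the pyridyl group ends on an inner carbon, C3, next to the terminal methylene carbon C2. C8 is no longer a stereocentre in the diene, and the new double bond C8-C4 is drawn with the methyl group and C3 on opposite sides of it. One molecule thus gives two, a diene and dinitrogen. At B3LYP-D3(BJ)/def2-SVP in the gas phase: electronic energies, counted from the minimum at the reactant end of the path; a bond's progress is the share made of its change in Wiberg bond order between the path's two ends. The step has a barrier of 9.2 kcal/mol and a reaction energy of -31.9 kcal/mol. At the saddle point C8-N1 measures 1.87 Å (bond order 0.55) and C2-N6 measures 1.79 Å (bond order 0.62). The 274 steps of its class, computed alike, have a median of 38% for how far the two breaking bonds have come at the saddle point, and eight of ten lie between 35% and 41%; here it is 38% on the mean: this step lies inside that span. These steps split at their median reaction energy, -31.5 kcal/mol: the more downhill half has its saddle points at a median of 38%, the other half at 39%: in this class the two halves do not part clearly; this step is of the more downhill half. Over 87 classes computed alike the classes' saddle points lie at a median of 27% in the most downhill third of the classes, by their median reaction energies (-107.9 kcal/mol to -31.5 kcal/mol), of 39% in the middle third and of 51% in the third at the uphill end (-9.5 kcal/mol to +39.7 kcal/mol); this step's class, at -31.5 kcal/mol, stands in the first third; for related steps textbooks know this direction, the more downhill the earlier the saddle point, as the Hammond postulate.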